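Question: for the fragmentation `C=[C:1](C)[CH2:9][O:8][CH:3](O)[CH3:2]>>O[CH:3]=[CH2:2].[O:8]=[CH2:9].C=[CH:1]C`, how high is the barrier, and where between the two sides does the transition state stand? The level is B3LYP-D3/TZVP in the gas phase and the energies are given in electronic energy, unless something else is named; a barrier is counted from the reactant as the data set optimised it on its own. The energies are the RGD1 data set's own, at B3LYP-D3/TZVP; the set assigned the saddle point to this reaction with a trained classifier and reports no path followed from it at a DFT level; bond orders and charges are ours, at B3LYP-D3(BJ)/def2-SVP on the data set's geometries.

Solution. The reactant `C=[C:1](C)[CH2:9][O:8][CH:3]([CH3:2])O` is an ether. O8 links the methylene carbon C9 to C3, and C3 also bears a hydroxyl group and the methyl carbon C2. C9 is bonded to C1, a carbon that carries a methyl group and a double bond to a terminal methylene. On the product side stand three molecules: `C=CO`, `C=O` and `C=CC`.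

Setting the two sides next to each other gives the list of changes. C9-C1 breaks and C3-O8 breaks, which leaves C9 and O8 as a unit of their own, and C9-O8 rises to a double bond. C2-H2 breaks and C1-H2 forms, so the hydrogen of the methyl group is found on C1 in the product. C3-C2 rises to a double bond. The atoms C1, H2, C2, C3, O8 and C9 make a ring of six, and every changing bond is an edge of that ring.

What does the ring look like at the saddle point? The calculation gives 1.33 Å for C1-H2 and 1.41 Å for C2-H2 and 2.11 Å for C3-O8 and 1.95 Å for C9-C1 at the transition state.

How far has each of the four forming and breaking bonds come? On definitions, the bond orders are of Wiberg's kind, in the IAO basis and the charges are IAO charges, at B3LYP-D3(BJ)/def2-SVP on the data set's geometries. For the hydrogen, C1-H2 has made 49% of its change in bond order at the transition state, and C2-H2 has made 57% of its change in bond order. For the two bonds between heavy atoms, C3-O8 has made 71% of its change in bond order, and C9-C1 has made 50% of its change in bond order. Which comparisons among them can be stated? At the transition state, C1-H2 is less advanced than C3-O8, and C9-C1 and C1-H2 are about equally far along at the transition state.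

What are the bond orders of the other two edges of the ring at the saddle point? The calculation gives a C3-C2 bond order of 1.36 at the transition state and a C9-O8 bond order of 1.45.

Where does that place the transition state as a whole? On average the four forming and breaking bonds stand at 57% of their change in bond order, and the saddle point is central.

How high is the climb? The calculation gives an 86.2 kcal/mol barrier in electronic energy at B3LYP-D3/TZVP in the gas phase (above the reactant as the data set optimised it on its own). What does the fragmentation cost between the two sides? The calculation gives a reaction energy of 41.1 kcal/mol in electronic energy at B3LYP-D3/TZVP in the gas phase (between the molecules of the two sides, each as the data set optimised it on its own). For the back reaction of the three products the calculation gives a reverse barrier of 45.2 kcal/mol in electronic energy at B3LYP-D3/TZVP in the gas phase (above the separate products, each as the data set optimised it on its own).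

In short: a barrier of 86.2 kcal/mol in electronic energy at B3LYP-D3/TZVP in the gas phase (above the reactant as the data set optimised it on its own); a central transition state.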